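What goes on in the step `C[C@@:9]1(c2ccccn2)[CH:2]=[CH:4][O:3]1>>C/[C:9](c1ccccn1)=[CH:2]/[CH:4]=[O:3]`, and what is its barrier?

Start at C9 in the reactant. This carbon carries a methyl group and a pyridine ring, attached through the ring carbon next to the nitrogen, and it bears no hydrogen. Its other two bonds go to O3 and to C2. With four different partners, C9 is a stereocentre as drawn. Now move along the ring. C2 and C4 each bear one hydrogen, and a double bond joins them. C4 is bonded to O3, and O3 is bonded back to C9. Count round and you have four ring atoms, C9, C2, C4 and O3, with one oxygen among them.

The step drawn here, read from left to right, is a four-electron ring opening of a 2H-oxete.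

Take the changes one bond at a time. O3-C9 breaks, and with that the four-membered ring is open. C2-C9 rises to a double bond. C4-C2 drops to a single bond. O3-C4 rises to a double bond. One bond is lost, and no pair of atoms becomes newly bonded: the chain O3, C4, C2, C9 stays connected throughout, and only the number and positions of its double bonds differ. The methyl group and the pyridine ring keep all their own bonds. What is new in `C/[C:9](=[CH:2]/[CH:4]=[O:3])c1ccccn1` is an aldehyde group at C4 and a carbon-carbon double bond at C9, drawn with C4 trans to the methyl group and C9 now bearing the methyl group and pyridine ring on that double bond.

The geometries come from B3LYP-D3(BJ)/def2-SVP; the barriers, electronic energies in the gas phase, count from the reactant at its lowest located minimum. At B3LYP-D3(BJ)/def2-SVP this step's barrier is 21.9 kcal/mol, at ωB97M-V/def2-TZVP 26.8 kcal/mol: a move by +4.9 kcal/mol. Of its class 206 steps are computed alike: for them that move has a median of +3.3 kcal/mol, and eight of ten lie between +2.5 kcal/mol and +4.7 kcal/mol: this step lies over the upper end of that span. A next step of this class computed alike: its barrier at B3LYP-D3(BJ)/def2-SVP plus the class's median, give or take 1.4 kcal/mol, is what to expect at ωB97M-V/def2-TZVP: it held in eight of ten or more of these steps. Tried on this step: 25.2 kcal/mol expected, 26.8 kcal/mol found at ωB97M-V/def2-TZVP: off by 1.6 kcal/mol, outside the allowance.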